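The groups at the reacting atoms can be read off the drawing `COC[C:4](=[CH2:2])[O:1][B:3](C)C.C[CH:9]=[O:7]>>COC[C:4]([CH2:2][C@H:9](C)[O:7][B:3](C)C)=[O:1]`. On the left stands the boron enolate `[CH2:2]=[C:4](COC)[O:1][B:3](C)C`. A methoxymethyl group sits on C4, and C4 is double-bonded to C2, a methylene end. O1 links C4 to B3, and B3 carries two methyl groups. Its partner is the aldehyde `C[CH:9]=[O:7]`, with a methyl group and a hydrogen on C9, and C9 is double-bonded to O7. On the right stands a single molecule, `COCC(=O)C[C@H](C)OB(C)C`.

The step drawn here, read from left to right, is an aldol addition of a boron enolate to an aldehyde over a ring of six in which boron passes from the enolate's oxygen to the aldehyde's.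

Which bonds are new on the product side? C2-C9 forms, joining the methylene end of the enolate to the carbon of the aldehyde. B3-O7 forms as well, and boron is now bonded to the oxygen that came from the aldehyde.

Which bonds are gone? O1-B3 breaks, which parts boron from the enolate's oxygen. C4-O1 rises to a double bond, C2-C4 drops to a single bond, and O7-C9 drops to a single bond.

What has become of the reacting carbons? C4 is now the carbon of a ketone, with C2 as a methylene link between C4 and C9. C9 is a stereocentre, drawn with one defined configuration.

Geometries, harmonic frequencies and energies are all computed at B3LYP-D3(BJ)/def2-SVP in the gas phase; both reaction energies are differences between the separate, relaxed molecules of the two sides, product side less reactant side; the class is one in which two molecules become one.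

This step has an electronic reaction energy of -31.0 kcal/mol; with zero-point energy it stands at -27.0 kcal/mol: a correction of +4.0 kcal/mol.

Every vibration keeps some energy even at absolute zero, its zero-point energy; one molecule made from two has more vibrations than the two had together.

Over all 22,029 computed steps in which two molecules become one, whatever their class, none larger than 28 non-hydrogen atoms, around a median of +4.5 kcal/mol, four in five of the corrections lie from +3.4 kcal/mol to +5.6 kcal/mol; for a step whose class is not counted, that gives: electronic reaction energy plus 4.5 kcal/mol, margin 1.1 kcal/mol. That count is mostly of cycloadditions, though, and a whole class of any kind can lie outside its margin.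

In this one class 54 steps are counted: median correction +4.2 kcal/mol, four fifths of them between +3.5 kcal/mol and +4.8 kcal/mol; the step told here stands inside that range.

The class's rule gives a further step's reaction energy with zero-point energy as its electronic reaction energy plus 4.2 kcal/mol, give or take 0.7 kcal/mol (how far that range reaches from its median); the two margins come from how far the corrections scatter; the error of the level itself is in neither.

For this step the coarser estimate is -26.5 kcal/mol, the computed value -27.0 kcal/mol: 0.5 kcal/mol away, inside the coarser rule's margin of 1.1 kcal/mol.

The class's rule yields -31.0 kcal/mol plus 4.2 kcal/mol, that is -26.8 kcal/mol, and leaves 0.2 kcal/mol to the computed -27.0 kcal/mol: inside the class's margin of 0.7 kcal/mol; the nearer estimate is the class's.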